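Student: When `CC(C)[C:8]#[N+:3][O-:6]` meets `C/[CH:7]=[CH:1]/Br`, what happens to the bonds on the way to the ring, and where on that way does the energy peak?

Start with the bonds themselves. C8-C1 forms and O6-C7 forms. These are the two new bonds, and they tie the ends of one partner to the two alkene carbons of the other. With labels the whole change is `CC(C)[C:8]#[N+:3][O-:6].C/[CH:7]=[CH:1]/Br>>CC(C)[C:8]1=[N:3][O:6][C@@H:7](C)[C@@H:1]1Br`.

Now read what the drawing asks of the bonds that are already there. C8-N3 is drawn triple in `CC(C)[C:8]#[N+:3][O-:6]` and drops to a double bond in the product. C1-C7 is the alkene bond of `C/[CH:7]=[CH:1]/Br` and drops to a single bond. C8 carries the isopropyl group, C1 carries the bromine, and C7 carries a methyl group. In the product `CC(C)[C:8]1=[N:3][O:6][C@@H:7](C)[C@@H:1]1Br` the atoms C8, N3, O6, C7 and C1 make a five-membered ring, so the bromine ends up next to the carbon that bears the isopropyl group, and the methyl group ends up next to the oxygen.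

That leaves three questions which the drawing cannot settle. How high is the climb? Where along the bond changes does the top of it lie? And how far has each of the two new bonds come at the top, and further on?

Two conventions are needed for this. On energies, what follows is electronic energy at B3LYP-D3(BJ)/def2-SVP in the gas phase wherever nothing else is named, with each barrier counted from the complex of the two partners. On bonding, the bond orders are of Wiberg's kind, in the IAO basis.

Go to the top of the path and look at the two gaps that have to close, the one from C8 to C1 and the one from O6 to C7. According to the calculation, 34% into the stretch of the path in which the bonds change, the electronic energy at B3LYP-D3(BJ)/def2-SVP in the gas phase stands at 16.4 kcal/mol above the complex of the two partners; C8-C1 is 2.19 Å long (bond order 0.31), O6-C7 is 2.30 Å long (0.23). The reacting atoms form a ring of five there. As for the place of this point, judged by how far the bond changes have come, the transition state is early.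

The height of the climb can then be given in full. The path's own level yields a barrier of 16.4 kcal/mol in electronic energy above the complex of the two partners at B3LYP-D3(BJ)/def2-SVP in the gas phase. A second energy evaluated on the same geometry comes out as a barrier of 19.2 kcal/mol in electronic energy above the complex of the two partners at ωB97M-V/def2-TZVP//B3LYP-D3(BJ)/def2-SVP in the gas phase.

You may ask whether anything lies between this top and the ring, such as a resting place. On that, the path runs in one stage.

To see how each new bond moves through its own change, take them one at a time. For the carbon-carbon bond, C8-C1 reaches half of its change at 47% of the stretch of the path in which the bonds change. For the bond from oxygen to carbon, O6-C7 reaches half of its change at 54% of that stretch.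

What remains is to look beyond the top, at a point on the product side, and to ask again about the same two distances, their bond orders, and the energy relative to the starting complex. In the computed path, 76% into the stretch of the path in which the bonds change, the electronic energy at B3LYP-D3(BJ)/def2-SVP in the gas phase stands at 9.8 kcal/mol below the complex of the two partners; C8-C1 is 1.68 Å long (bond order 0.89), O6-C7 is 1.91 Å long (0.66).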